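Notes on one molecule and its two rival channels. The drawing comes first: `N[C:1](N)=[N:4][C:5](=O)[C:6](=O)O`. C1 carries two amino groups and a double bond to N4. N4 is bonded to C5, a carbonyl carbon, and C5 is bonded to C6, the carbon of the carboxyl group. Two carbonyl groups therefore sit side by side at that end of the molecule.

Channel 1 as drawn: `N[C:1](N)=[N:4][C:5](=O)[C:6](=O)O>>N[C:1](N)([N:4]=[C:5]=O)[C:6](=O)O`. Here C6-C1 forms and C6-C5 breaks. C5-N4 rises to a double bond and C1-N4 drops to a single bond. In the product C1 bears both amino groups, N4 and the carboxyl group, and C5 has double bonds to N4 and to its oxygen.

Channel 2 as drawn: `N[C:1](=NC(=O)[C:6](O)=[O:2])[NH2:7]>>N[C:1]1=NC(=O)[C:6](O)([NH2:7])[O:2]1`. N7 is one of the amino nitrogens on C1, and O2 is the carbonyl oxygen of the carboxyl group. Here C6-N7 forms, C1-O2 forms and C1-N7 breaks, and C6-O2 drops to a single bond. In the product a five-membered ring holds C1, O2 and C6, and C6 bears a hydroxyl group and N7. At the saddle point of each channel the reacting atoms form a ring of four atoms.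

Now a blind forecast, made from the structures alone. The forecaster reasoned that C1 would accept the migrating carbon readily in channel 1. It thought that the cumulated end at C5 would bring stability. It judged that a carboxyl carbon would be a poor migrating group. For channel 2 the forecaster reasoned that so many bonds changing around one centre would demand considerable distortion. It thought that an amino group would be a poor leaving group from C1. The forecaster expected that the transition state of channel 2 would lie above that of channel 1, and it guessed a definite size for the gap between them.

Unless something else is named, an energy here is an electronic energy at B3LYP-D3/TZVP in the gas phase, and a barrier is counted from the reactant as the data set optimised it on its own.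

The energies are the RGD1 data set's own, at B3LYP-D3/TZVP; the set assigned each saddle point to its reaction with a trained classifier and reports no path followed from any of them at a DFT level; bond orders and charges are ours, at B3LYP-D3(BJ)/def2-SVP on the data set's geometries.

Concerning the two barriers, the blind forecast that channel 1 would have the lower barrier holds: the barrier in electronic energy at B3LYP-D3/TZVP in the gas phase (above the reactant as the data set optimised it on its own) on channel 1, 62.0 kcal/mol, is lower than that on channel 2, 78.6 kcal/mol. The blind forecast of 12.0 kcal/mol for the gap by which channel 1 would lie below the other, both barriers taken in electronic energy at B3LYP-D3/TZVP in the gas phase (above the reactant as the data set optimised it on its own), came out 4.6 kcal/mol too small.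

The bond orders are of Wiberg's kind, in the IAO basis and the charges are IAO charges, at B3LYP-D3(BJ)/def2-SVP on the data set's geometries.

At C6 in channel 1, C6-C1 has made 27% of its change in bond order at the transition state of channel 1, and C6-C5 has made 88% of its change in bond order. C6-C5 is further along than C6-C1 at the transition state of channel 1. Over in channel 2, C6-N7 has made 62% of its change in bond order at the transition state of channel 2, C1-O2 has made 63% of its change in bond order, and C1-N7 has made 40% of its change in bond order. For the two bonds at C1, at the transition state of channel 2, C1-N7 is less advanced than C1-O2. As for where each saddle point sits between its two sides, the transition state is central in both channels.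

Back to the barriers: channel 1 has the lower barrier of the two channels told here, and the barrier in electronic energy at B3LYP-D3/TZVP in the gas phase (above the reactant as the data set optimised it on its own) of channel 2 lies 16.6 kcal/mol above that of channel 1. Turning to the two products, the reaction energy in electronic energy at B3LYP-D3/TZVP in the gas phase (between the molecules of the two sides, each as the data set optimised it on its own) on channel 2, 17.7 kcal/mol, is higher than that on channel 1, 13.5 kcal/mol.

C6 takes a new bond in each channel, C6-C1 in one and C6-N7 in the other. Now C6 itself: the charge on C6 at the transition state of channel 1, 0.11 e, is more negative than that at the transition state of channel 2, 0.44 e. Does the charge on C6 at the transition state go along with the barrier in this pair?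

In this pair the lower barrier in electronic energy at B3LYP-D3/TZVP in the gas phase goes with the less positive charge on C6 at the transition state.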